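Which bonds have to be made and broken, by atom label, in `CO/[CH:2]=[CH:4]/[CH:8]=[CH2:3].C[C:1](c1ccco1)=[S:5]>>CO[C@@H:2]1[CH:4]=[CH:8][CH2:3][C@@:1](C)(c2ccco2)[S:5]1`, and what stands on each side of the step?

The step drawn here, read from left to right, is a hetero-Diels-Alder reaction of a diene with a thiocarbonyl compound.

Two bonds form: C3-C1 and C2-S5. No bond breaks. C1-S5 drops to a single bond, C3-C8 drops to a single bond and C4-C2 drops to a single bond, while C8-C4 rises to a double bond.

Two molecules stand on the left. One is `[CH2:3]=[CH:8]/[CH:4]=[CH:2]/OC`, an open chain of the four carbons C2, C4, C8 and C3, with double bonds between C2 and C4 and between C8 and C3. It has a methoxy group on C2 and a methylene end at C3. The other is `C[C:1](=[S:5])c1ccco1`, a thioketone: C1 holds S5 by a double bond and also carries a methyl group and a furan ring, joined through the ring carbon next to the ring oxygen.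

One molecule stands on the right, `CO[C@@H:2]1[CH:4]=[CH:8][CH2:3][C@@:1](C)(c2ccco2)[S:5]1`, a six-membered ring of S5, C2, C4, C8, C3 and C1, with its one ring double bond between C4 and C8. In it, C2 carries the methoxy group, a hydrogen and S5, and C1 carries the methyl group, the furan ring, S5 and C3. Both C1 and C2 are drawn as stereocentres.

One set of geometries, optimised at B3LYP-D3(BJ)/def2-SVP, serves both levels; a reaction energy is the difference between the separate, relaxed molecules of the two sides; all energies are electronic energies in the gas phase. At B3LYP-D3(BJ)/def2-SVP this step's reaction energy is -25.7 kcal/mol; at B3LYP-D3(BJ)/def2-TZVP it is -20.2 kcal/mol, a shift of +5.5 kcal/mol. In this class, with 160 steps counted, the median shift is +5.4 kcal/mol and eight of ten fall between +4.4 kcal/mol and +6.3 kcal/mol; this step is among those counted and lies inside that span. For a further step in this class, the estimate of the reaction energy at B3LYP-D3(BJ)/def2-TZVP is the value at B3LYP-D3(BJ)/def2-SVP plus 5.4 kcal/mol, with a margin of 1.0 kcal/mol, as far as that span reaches from the median; that margin is on the change of level alone. This step by the rule: -25.7 kcal/mol plus 5.4 kcal/mol comes to -20.3 kcal/mol; the calculation at B3LYP-D3(BJ)/def2-TZVP has -20.2 kcal/mol, a gap of 0.1 kcal/mol, inside the margin; if the 5.4 kcal/mol is left out, the gap comes to 5.5 kcal/mol. On the same geometries the more reliable ωB97M-V/def2-TZVP gives this step a reaction energy of -31.5 kcal/mol.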